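What happens, bond by bond, in the step `Clc1ccc([C@@H:7]([CH:8]=[CH2:1])[S:9][C:6]#[N:3])cc1>>Clc1ccc(/[CH:7]=[CH:8]\[CH2:1][N:3]=[C:6]=[S:9])cc1`?

Let us start with the bonds that have to be made and broken: N3-C1 forms and S9-C7 breaks. Now read the left-hand structure atom by atom. C7 carries the chlorophenyl ring, a hydrogen and S9, and it is joined to C8, which is double-bonded to the methylene end C1. S9 is joined to C6, and C6 is triple-bonded to N3. So a chain runs from C1 through C8 and C7 to S9, C6 and N3, and its two ends, C1 and N3, are the atoms of the new bond. Turn to the right-hand structure. Both sides hold the same atoms, and only the connections differ. C1 now carries N3, and N3, C6 and S9 stand in a row joined by two double bonds. C7-C8 rises to a double bond and C8-C1 drops to a single bond. C6-S9 rises to a double bond, and N3-C6 is drawn double where the left-hand structure has it triple. The chlorophenyl ring stays on C7.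

As drawn, from left to right, this step is a [3,3]-sigmatropic rearrangement of an allylic cyanate or thiocyanate to an isocyanate or isothiocyanate.

Two conventions hold from here on. The level is B3LYP-D3(BJ)/def2-SVP in the gas phase, the energies are given in electronic energy and a barrier is counted from the minimum at the reactant end of the path, unless something else is named. Also, the charges are IAO charges and the bond orders are of Wiberg's kind, in the IAO basis.

Keep your eye on the pair N3 and C1 and on the pair S9 and C7. At 2% of the stretch of the path in which the bonds change, the electronic energy at B3LYP-D3(BJ)/def2-SVP in the gas phase is 7.4 kcal/mol above the minimum at the reactant end of the path, with N3-C1 at 2.91 Å (bond order 0.02), S9-C7 at 2.02 Å (0.80).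

Where does the transition state lie? The transition state comes at 49% of the stretch of the path in which the bonds change. And how high does it stand? The calculation gives a 16.1 kcal/mol barrier in electronic energy above the minimum at the reactant end of the path at B3LYP-D3(BJ)/def2-SVP in the gas phase. Beside that stands a 26.4 kcal/mol barrier in electronic energy above the minimum at the reactant end of the path at ωB97M-V/def2-TZVP//B3LYP-D3(BJ)/def2-SVP in the gas phase.

Do S9-C7 and N3-C1 change together or one after the other? Along the path N3-C1 lags behind S9-C7. S9-C7 reaches half of its change at 32% of the stretch of the path in which the bonds change, and N3-C1 reaches half of its change at 63% of that stretch. Which of the two has come further at the transition state? At the transition state, S9-C7 is further along than N3-C1. And how far have the two bonds come there on average? At the transition state the two forming and breaking bonds stand, on average, at 47% of their change in bond order; under 40% counts as early and over 60% as late, so it is central; the per cent of the stretch measures something else, the place on the way. The path has a single stage.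

Now look again at N3-C1 and S9-C7, on the other side of the transition state. At 99% of the stretch of the path in which the bonds change, the electronic energy at B3LYP-D3(BJ)/def2-SVP in the gas phase is 4.7 kcal/mol below the minimum at the reactant end of the path, with N3-C1 at 1.49 Å (bond order 0.92), S9-C7 at 3.27 Å (0.01). At 99% of that stretch the path is not yet at its end: the energy there lies 9.9 kcal/mol above the minimum at the product end of the path. The step has a -14.6 kcal/mol reaction energy in electronic energy between the minima at the two ends of the path at B3LYP-D3(BJ)/def2-SVP in the gas phase. This step's reaction energy is better taken from ωB97M-V/def2-TZVP, which on the same geometries gives -5.5 kcal/mol.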